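In `C[C:3]#[N+:1][O-:4].COc1ccc(C[C:9]#[CH:2])cc1>>COc1ccc(C[c:9]2[c:3](C)[n:1][o:4][cH:2]2)cc1`, which bonds have to be made and broken at C3, C9, O4 and C2?

The step drawn here, read from left to right, is a 1,3-dipolar cycloaddition of a nitrile oxide to an alkyne.

Two bonds are new on the product side: C3-C9 and O4-C2. No pair of atoms bonded on the left is parted on the right. What is gone is multiple bonding: in a Kekulé drawing of the product, C3-N1 is a double bond where the left side has a triple bond, and C9-C2 is a double bond where the left side also has a triple bond.

What are the two molecules on the left? The nitrile oxide `C[C:3]#[N+:1][O-:4]` carries a methyl group on C3, and its chain runs from C3 through N1 to O4, with a formal positive charge on N1 and a formal negative charge on O4. The alkyne `[CH:2]#[C:9]Cc1ccc(OC)cc1` is terminal: C2 carries a hydrogen, and C9 carries a methylene group. That methylene group links the alkyne to a benzene ring, which has a methoxy group in the para position.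

What stands on the right? The single product `COc1ccc(C[c:9]2[cH:2][o:4][n:1][c:3]2C)cc1` is an isoxazole, a five-membered ring of C9, C3, N1, O4 and C2, and it has no formal charges.

Which end of the alkyne is bonded to which end of the nitrile oxide? C9, with its methylene group, is bonded to C3, with its methyl group. The methyl and methylene groups therefore stand on neighbouring ring carbons. C2, with its hydrogen, is bonded to O4.

The geometries come from B3LYP-D3(BJ)/def2-SVP and stay the same at both levels; the energies are electronic, in the gas phase; a reaction energy is the difference between the separate, relaxed molecules of the two sides.

This step's reaction energy reads -78.5 kcal/mol at M06-2X/def2-TZVP and -83.6 kcal/mol at ωB97M-V/def2-TZVP: a shift of -5.1 kcal/mol.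

Over 231 counted steps of this class, the shift has a median of -4.8 kcal/mol, eight of ten from -5.4 kcal/mol to -3.9 kcal/mol; this step, one of those counted, lies inside that span.

Given a further step of the class, the class's rule gives that step's reaction energy at ωB97M-V/def2-TZVP as the one at M06-2X/def2-TZVP less 4.8 kcal/mol, give or take 0.9 kcal/mol (how far that span reaches from its median); the margin is on the shift between the two levels alone, not on how accurate either level is.

Applied to this step, the rule turns -78.5 kcal/mol into -83.3 kcal/mol (less 4.8 kcal/mol); at ωB97M-V/def2-TZVP the calculation gives -83.6 kcal/mol, a gap of 0.3 kcal/mol, inside the margin.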